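Bonds to account for in `CC(=O)O[C:3]([CH-:1][N+:7]#[C:6]C)=[C:2](C)[CH3:4]>>CC(=O)O/[C:3](=[CH:1]/[N:7]=[CH:6]/C)[C:2](C)=[CH2:4]`: H4-C6 forms, H4-C4 breaks. The step drawn here, read from left to right, is a [1,6] shift of hydrogen from a methyl group, cis to the dipole on the far carbon of the vinyl group, to the nitrile carbon of a C-vinyl nitrile ylide, giving a 2-azatriene. The reactant is `C[C:6]#[N+:7][CH-:1][C:3](OC(C)=O)=[C:2](C)[CH3:4]`. C6 carries a methyl group and is triple-bonded to N7, which has the formal plus charge. N7 is joined to C1, a carbon with one hydrogen and the formal minus charge. C1 is joined to C3, and C3 carries the ester oxygen of the acetate group and is double-bonded to C2. C2 carries two methyl groups; C4 is the carbon of one of them, and H4 is one of its three hydrogens. The chain that H4 spans runs C4, C2, C3, C1, N7, C6. The drawn bonds along that chain change too: C4-C2 rises to a double bond, C3-C1 rises to a double bond, and C2-C3 drops to a single bond. The product is `[CH2:4]=[C:2](C)/[C:3](=[CH:1]\[N:7]=[CH:6]\C)OC(C)=O`: C6 now bears the former H4 beside its methyl group and has a double bond to N7, C4 is a terminal methylene, and the formal charges are gone. Electronic energies in the gas phase, barriers from the reactant at its lowest located minimum; both levels on geometries from B3LYP-D3(BJ)/def2-SVP. Between B3LYP-D3(BJ)/def2-SVP and ωB97M-V/def2-TZVP this step's barrier moves by +2.9 kcal/mol: from 13.0 kcal/mol to 15.9 kcal/mol. Computed alike, 166 steps of its class show a median move of +2.8 kcal/mol; between +2.0 kcal/mol and +3.6 kcal/mol fall eight of ten moves: this step lies inside that span. On a next step computed alike the B3LYP-D3(BJ)/def2-SVP barrier and the class's median together estimate the barrier that ωB97M-V/def2-TZVP would give, allowance 0.8 kcal/mol: it held in eight of ten or more of these steps. Before anything is added, this step's two barriers stand 2.9 kcal/mol apart; the sum with the median is 15.8 kcal/mol, 0.1 kcal/mol the distance left: within the allowance. This step is itself among the 166 steps counted.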